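`O=c1o[cH:8][cH:2][cH:7][c:3]1F.C[Si](C)(C)[C:9]#[CH:5]>>C[Si](C)(C)[C:9]1=[CH:5][C@H:8]2OC(=O)[C@:3]1(F)[CH:7]=[CH:2]2`

`O=c1o[cH:8][cH:2][cH:7][c:3]1F.CC(C)(C)[C:9]#[CH:5]>>CC(C)(C)[C:9]1=[CH:5][C@@H:8]2OC(=O)[C@@:3]1(F)[CH:7]=[CH:2]2`

Read from left to right, both reactions drawn here are of one class: each is a Diels-Alder reaction of a 2-pyrone with an alkyne.

What stays the same in both reactions is the pyrone: a six-membered ring of five carbons and one oxygen, with a carbonyl carbon between the ring oxygen and C3, fluorine on C3, and hydrogen on each of C7, C2 and C8. Its diene runs from C3 through C7 and C2 to C8, and the ring oxygen is bonded to C8. In both reactions two bonds form, C3-C9 and C8-C5, and no bond breaks. In the same step, C9-C5 goes from a triple to a double bond, C3-C7 and C2-C8 each drops to a single bond, and C7-C2 rises to a double bond. The one group that is changed sits directly on C9, an atom that gains a bond; C5 bears hydrogen in each alkyne. In the trimethylsilyl member, C9 carries a silicon atom with three methyl groups; in the tert-butyl member, it carries a carbon atom with three methyl groups. Each product is a bridged bicyclic lactone: the bridgeheads C3, still bearing fluorine, and C8 are linked by three two-atom bridges, namely the carbonyl carbon with the ring oxygen, C7 with C2, and C9 with C5.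

The numbers compared are electronic energies in the gas phase; no structure is optimised anew for either level: the geometries are those of B3LYP-D3(BJ)/def2-SVP; a barrier means, for both members, the height above the separated molecules; no lower barrier is named where the two lie within 1.0 kcal/mol.

For the trimethylsilyl member the barrier at M06-2X/def2-TZVP is 19.6 kcal/mol, for the tert-butyl member it is 22.5 kcal/mol: the trimethylsilyl member has the lower one, by 2.9 kcal/mol.

At ωB97M-V/def2-TZVP one finds a barrier of 19.3 kcal/mol for the trimethylsilyl member and of 22.1 kcal/mol for the tert-butyl member: the trimethylsilyl member has the lower one, by 2.8 kcal/mol.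

Set against M06-2X/def2-TZVP, ωB97M-V/def2-TZVP moves the trimethylsilyl member's barrier by -0.3 kcal/mol and the tert-butyl member's by -0.4 kcal/mol; the tert-butyl member's barrier less the trimethylsilyl member's makes a gap of +2.9 kcal/mol before the change and of +2.8 kcal/mol after, a move of 0.1 kcal/mol.

For the 533 pairs counted in this class, which 315 reactions make up, the sizes of the moves have these medians: 0.5 kcal/mol for a barrier, 0.3 kcal/mol for a gap; for eight of ten gaps the move is 0.6 kcal/mol or less; of the 319 pairs whose gap is called at M06-2X/def2-TZVP, the order is kept at ωB97M-V/def2-TZVP by 273, turned round by none and too close to call for 46; this pair is one of those counted.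

With a further pair of the class in view, the gap at ωB97M-V/def2-TZVP is estimated as the gap at M06-2X/def2-TZVP, plus or minus 0.6 kcal/mol in eight cases of ten; the barriers themselves move somewhat further: 0.5 kcal/mol in the median against 0.3 kcal/mol, less than twice as far; how true either level is lies outside these numbers.

This pair's own move of the gap, 0.1 kcal/mol, lies within the 0.6 kcal/mol of eight in ten; the pair's order holds: the trimethylsilyl member has the lower barrier at M06-2X/def2-TZVP and at ωB97M-V/def2-TZVP.

How often such an estimate holds was counted on some computed cases of the class; for further cases it may hold less often.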